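Question: for `Fc1cccc([N:4]=[N+:9]=[N-:6])c1.C[CH:3]=[CH2:2]>>C[C@@H:3]1[N:4](c2cccc(F)c2)[N:9]=[N:6][CH2:2]1`, how long are the forming bonds N4-C3 and N6-C2 at the transition state, where on the path does that transition state stand, and how high is the barrier? The forecaster saw the structures, the bonds that change, the level and the medium; it saw no number of the calculation. As drawn, from left to right, this step is a 1,3-dipolar cycloaddition of an azide to an alkene. Partner A is `[N-:6]=[N+:9]=[N:4]c1cccc(F)c1`, which bears N4, N6 and N9, and partner B is `[CH2:2]=[CH:3]C`, which bears C2 and C3.

In partner A the chain N4, N9, N6 is attached to the fluorophenyl ring through N4, with a formal positive charge on N9 and a formal negative charge on N6. In partner B, C3 carries the methyl group and C2 is the methylene end, and the two carbons share a double bond. The drawing joins N4 to C3 and N6 to C2, so N4-C3 and N6-C2 form and a ring of five atoms closes: N4, N9, N6, C2 and C3. In the drawn product the C3-C2 double bond drops to a single bond, and so does the N4-N9 double bond.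

The forecaster reasoned that the fluorophenyl group would lower the frontier orbitals of partner A somewhat. It expected the methyl group to raise the filled orbital of partner B. The forecaster judged that the main interaction would be partner B giving electrons to partner A. It expected neither substituent to be strongly activating. The forecaster concluded that the barrier would be of ordinary height. It reasoned that the methyl group would add some cost at the N4-C3 end. For the geometry, the forecaster reasoned that N6 would carry the larger orbital coefficient and meet the open terminal carbon C2. It expected N6-C2 to be the shorter forming bond. It expected N4-C3 to be the longer one, since that bond would pair the aryl-bearing nitrogen with the methyl-bearing carbon. The forecaster assumed that both forming bonds would still be clearly longer than in the product. It assumed too that the carbon-carbon and nitrogen-nitrogen bonds would be only partly reorganized. The forecaster concluded that the transition state would be central.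

Now the calculation, beginning with the geometry. The optimised saddle point has N6-C2 at 2.10 Å at the transition state. The forecast of 2.15 Å for N6-C2 came out 0.05 Å too long, which counts as a hit. The same structure has N4-C3 at 2.22 Å. The forecast of 2.35 Å for N4-C3 came out 0.13 Å too long, which counts as a hit. The finished ring has N4-C3 at 1.47 Å at the product end of the path and N6-C2 at 1.48 Å.

The position on the path is a question for the bond orders. The charges are IAO charges and the bond orders are of Wiberg's kind, in the IAO basis, at B3LYP-D3(BJ)/def2-SVP. The saddle point carries an N4-C3 bond order of 0.29 at the transition state and an N6-C2 bond order of 0.39. Within the old frameworks of the two partners, the computed structure has an N4-N9 bond order of 1.38, an N6-N9 bond order of 2.08 and a C3-C2 bond order of 1.54. N6-C2 has made 39% of its change in bond order, and N4-C3 has made 30% of its change in bond order. The two forming bonds have made 35% of their change in bond order on average. On the position of the saddle point, the blind forecast that the transition state would be central does not hold: this is an early transition state.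

The energies remain. What follows is electronic energy with zero-point energy at ωB97M-V/def2-TZVP on geometries from B3LYP-D3(BJ)/def2-SVP in the gas phase, with each barrier counted from the separated molecules, wherever nothing else is named. Across the whole step the calculation gives a reaction energy of -27.0 kcal/mol at ωB97M-V/def2-TZVP//B3LYP-D3(BJ)/def2-SVP in the gas phase, in electronic energy with zero-point energy, between the separate, relaxed molecules of the two sides. The price on one side of the saddle point is 22.1 kcal/mol of electronic energy to distort partner A into its transition-state shape at B3LYP-D3(BJ)/def2-SVP in the gas phase. On the other side it is 6.6 kcal/mol of electronic energy to distort partner B into its transition-state shape at B3LYP-D3(BJ)/def2-SVP in the gas phase. Against these stands an electronic interaction energy of -16.2 kcal/mol between the two distorted partners at the transition state at B3LYP-D3(BJ)/def2-SVP in the gas phase. The 22.1 kcal/mol of electronic energy to distort partner A, the 6.6 kcal/mol of electronic energy to distort partner B and the electronic interaction energy of -16.2 kcal/mol between them add up to the barrier of 12.5 kcal/mol in electronic energy above the separated molecules at B3LYP-D3(BJ)/def2-SVP in the gas phase. The barrier that the question asks for comes out as a barrier of 20.1 kcal/mol at ωB97M-V/def2-TZVP//B3LYP-D3(BJ)/def2-SVP in the gas phase, in electronic energy with zero-point energy, above the separated molecules. The blind forecast of 20.5 kcal/mol for the barrier in electronic energy with zero-point energy above the separated molecules at ωB97M-V/def2-TZVP//B3LYP-D3(BJ)/def2-SVP in the gas phase came out 0.4 kcal/mol too high, which counts as a hit.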